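`O=C1C[NH:1][CH2:5][C@@H]1O`

Two bonds change in this reaction: N1-H5 forms and C5-H5 breaks. Which other reactions change the same two bonds, and what do their barriers say about this one before its own path is examined?

The structures come first. The reactant `O=C1C[NH:1][CH2:5][C@@H]1O` is a ring of five atoms, four carbons and the nitrogen N1. One ring carbon bears the keto oxygen, and the ring carbon next to it bears a hydroxyl group. C5 stands between that hydroxyl-bearing carbon and N1, to which it is directly bonded. In the product `O=C1C[NH2+:1][CH-:5][C@@H]1O` the hydrogen H5 has moved from C5 to the neighbouring N1. As drawn, nitrogen then holds two hydrogens and a positive formal charge, while C5 keeps one hydrogen and a negative formal charge. The ring skeleton, the keto group and the hydroxyl group are drawn the same on both sides. The atoms N1, H5 and C5 form a ring of three atoms at the transition state.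

What makes a set of reactions comparable to this one?

The class is defined by the bonds that form and break (N1-H5 forms, and C5-H5 breaks), by one reactant molecule and by the data set of Grambow, Pattanaik and Green, computed anew at B3LYP-D3(BJ)/def2-SVP; nothing else is shared by rule. The numbers of the class are counted over 52 of the reactions of this class from the data set of Grambow, Pattanaik and Green that we have computed anew, drawn by lot, each with a path of our own that joins its two ends.

A comparison of energies needs a convention, which is the following: the level is ωB97M-V/def2-TZVP//B3LYP-D3(BJ)/def2-SVP in the gas phase and the energies are given in electronic energy, unless something else is named; a barrier is counted from the minimum at the reactant end of the path. How high do the barriers of that set lie? Its centre is a median barrier of the class of 75.6 kcal/mol in electronic energy above the minimum at the reactant end of the path. Toward the bottom of the distribution stands a 10th-percentile barrier of the class of 66.1 kcal/mol. These two figures describe the set; they are statistics and stand apart from the barrier of the present reaction. On the side of the reaction energies, the set has a median reaction energy of the class of 49.7 kcal/mol in electronic energy.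

What does this give for the present case? Here the class card's estimate of 75.5 kcal/mol for the barrier in electronic energy above the minimum at the reactant end of the path at ωB97M-V/def2-TZVP//B3LYP-D3(BJ)/def2-SVP in the gas phase, made without this reaction, came out 1.2 kcal/mol too low. How reliable is such an estimate across the set? The test by omission yields a mean absolute error of 7.1 kcal/mol for the card's own estimate of the barrier in electronic energy (the median of the other members), each member left out in turn. In the same test, for 25% of the members the left-out estimate lies within two kcal/mol of the calculated barrier.

Now the case itself. The path computed for this hydrogen shift has a 76.7 kcal/mol barrier in electronic energy above the minimum at the reactant end of the path at ωB97M-V/def2-TZVP//B3LYP-D3(BJ)/def2-SVP in the gas phase. The product end of the path is reached with a reaction energy of 54.1 kcal/mol in electronic energy between the minima at the two ends of the path at ωB97M-V/def2-TZVP//B3LYP-D3(BJ)/def2-SVP in the gas phase. Where on the path does the saddle point lie? According to the calculation, the saddle point is late.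

The lengths remain. How long is the breaking bond at the saddle points of the set? The distribution has a median C5-H5 length of 1.39 Å at the transition states of the class, beside a 10th-percentile C5-H5 length of 1.35 Å. Carried over to this reaction, the class card's estimate of 1.39 Å for C5-H5 at the transition state, made without this reaction, came out 0.02 Å too short. For the forming bond, the class card's estimate of 1.19 Å for N1-H5 at the transition state, made without this reaction, came out 0.04 Å too long. The optimised saddle point of this reaction itself has N1-H5 at 1.15 Å and C5-H5 at 1.41 Å at the transition state.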